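Bonds to make and break in the drawn step `[CH3:9][OH:6].CC(C)C[N:1]=[CH2:5]>>[CH2:9]=[O:6].CC(C)C[NH:1][CH3:5]`: H9-C9 breaks and H9-C5 forms, which moves H9 from the carbon of methanol to the methylene end of the imine; O6-H6 breaks and H6-N1 forms, which moves H6 from the hydroxyl oxygen to the imine nitrogen. In methanol, C9 carries three hydrogens, H9 among them, and O6, and O6 carries H6 as its one hydrogen. In the imine, C5 carries two hydrogens and is double-bonded to N1, and N1 carries an isobutyl group, attached through its methylene carbon, with two methyl groups on the branching carbon next to that methylene. C9-O6 rises to a double bond, giving formaldehyde. C5-N1 drops to a single bond, giving a secondary amine in which C5 is now a methyl carbon with the former H9 as its third hydrogen and N1 bears the former H6.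

54 reactions that we have computed ourselves make up a card (a summary in numbers, counted over reactions of one class) of this reaction's class: each is, as drawn, an uncatalysed transfer of two hydrogens from an alcohol to an imine; they all pair an alkanol, a primary alcohol, or a secondary alcohol with a methyl group on the carbinol carbon, with an imine of formaldehyde, an N-methyl aldimine of another aldehyde or an imine of acetone; they have 7 to 11 non-hydrogen atoms in all. Electronic energies throughout, at ωB97M-V/def2-TZVP//B3LYP-D3(BJ)/def2-SVP in the gas phase; barriers are measured from the separated molecules. 29.4 kcal/mol is the card's median barrier, and 28.1 kcal/mol to 31.3 kcal/mol holds eight of ten of its barriers. On its own members, one left out at a time, the card's estimate errs by 1.0 kcal/mol on the mean and stays within two kcal/mol for 85% of them. Estimated from the other members alone, this reaction's barrier is 29.5 kcal/mol. The calculation on this reaction itself puts the barrier at 29.4 kcal/mol. This reaction's barrier falls inside the span of eight of ten of the card's barriers. At 0.1 kcal/mol too high, the estimate's miss is smaller than the card's mean error of 1.0 kcal/mol. At the saddle point, H9-C5 measures 1.51 Å to 1.54 Å in eight of ten of the card's reactions, 1.53 Å by the card's estimate and 1.53 Å in the calculation; H6-N1 measures 1.10 Å to 1.16 Å in eight of ten of the card's reactions, 1.14 Å by the card's estimate and 1.14 Å in the calculation; H9-C9 measures 1.26 Å to 1.29 Å in eight of ten of the card's reactions, 1.28 Å by the card's estimate and 1.28 Å in the calculation; O6-H6 measures 1.32 Å to 1.47 Å in eight of ten of the card's reactions, 1.38 Å by the card's estimate and 1.36 Å in the calculation.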